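One partner is `COC[C:4]#[N+:1][CH2-:2]`. C4 bears a methoxymethyl group, whose ether oxygen lies two bonds away from C4. N1 stands in the middle of the reacting chain with a formal positive charge and is drawn with a triple bond to C4, and C2 is a methylene end with a formal negative charge. The other partner is `C1CC[C:3](=[O:5])C1`, which is cyclopentanone. C3 is its carbonyl carbon, double-bonded to O5 and flanked by two methylene groups of the ring, and the ring carries no other substituent.

The product as drawn is `COC[C:4]1=[N:1][CH2:2][O:5][C:3]12CCCC2`. It holds two five-membered rings that share one carbon atom. That shared atom is C3. The ring carried over from the ketone keeps its four methylene groups, and the new ring runs through C4, N1, C2, O5 and C3. The methoxymethyl group stays on C4, and none of its atoms enters the new ring.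

Reading the two sides against each other, two bonds form. C4-C3 joins the substituted end of the chain to the carbonyl carbon, and C2-O5 joins the methylene end to the carbonyl oxygen. C3-O5 drops to a single bond, and C4-N1 drops from a triple to a double bond. N1 gains no new neighbour, being bound to C4 and C2 on both sides.

The step drawn here, read from left to right, is a 1,3-dipolar cycloaddition of a nitrile ylide to a carbonyl group.

The account from here on runs through the distances and bond orders of the two new bonds. Bond orders are Wiberg bond orders in the IAO basis and charges are IAO charges. For the energies, here the level is B3LYP-D3(BJ)/def2-SVP in the gas phase, energies are told in electronic energy and a barrier is measured from the complex of the two partners, save where something else is named. The atoms to look at now are those of C4-C3 and C2-O5. 3% into the stretch of the path in which the bonds change, the electronic energy at B3LYP-D3(BJ)/def2-SVP in the gas phase stands at 8.0 kcal/mol above the complex of the two partners; C4-C3 is 2.57 Å long (bond order 0.08), C2-O5 is 2.80 Å long (0.03).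

Where does the transition state lie on this stretch? 48% of the stretch of the path in which the bonds change lies before the transition state. How far have the bond changes come at that saddle point? Judged by how far the bond changes have come at the transition state, 31% on average (under 40% early, over 60% late), the transition state is early; the per cent of the stretch says where it lies on the way, which is another measure. And how high does the saddle point stand? The climb comes out as a barrier of 14.6 kcal/mol above the complex of the two partners, in electronic energy at B3LYP-D3(BJ)/def2-SVP in the gas phase. Beside it stands a barrier of 14.3 kcal/mol above the complex of the two partners, in electronic energy at ωB97M-V/def2-TZVP//B3LYP-D3(BJ)/def2-SVP in the gas phase. The path has a single stage.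

Beyond the transition state, the atoms to look at are again those of C4-C3 and C2-O5. 74% into the stretch of the path in which the bonds change, the electronic energy at B3LYP-D3(BJ)/def2-SVP in the gas phase stands at 0.9 kcal/mol above the complex of the two partners; C4-C3 is 1.81 Å long (bond order 0.77), C2-O5 is 1.94 Å long (0.59). From the point at 74% of that stretch the energy has 40.4 kcal/mol yet to fall to the minimum at the product end of the path. The calculation gives a reaction energy of -39.5 kcal/mol between the minima at the two ends of the path, in electronic energy at B3LYP-D3(BJ)/def2-SVP in the gas phase. With the geometries unchanged, a better level, ωB97M-V/def2-TZVP, gives this step a reaction energy of -47.4 kcal/mol.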